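To make, going by `C[Si](C)(C)[N:9]=[N+:8]=[N-:2].COC[C:5]#[CH:4]>>COC[c:5]1[n:2][n:8][n:9]([Si](C)(C)C)[cH:4]1`: N9-C4 and N2-C5; to break outright: none. As drawn, from left to right, this step is a 1,3-dipolar cycloaddition of an azide to an alkyne. The azide is trimethylsilyl azide, a chain of three nitrogens, N9, N8 and N2, with the silicon on N9, a formal plus charge on N8 and a formal minus charge on N2. The alkyne is methyl propargyl ether, a terminal alkyne: C4 carries a hydrogen and C5 carries the methoxymethyl group. The orientation as drawn: N9, the silylated end of the azide, forms its new bond to C4, the carbon with the hydrogen, and N2, the unsubstituted end, closes onto C5. The product has C4, C5, N2, N8 and N9 in a five-membered ring, with C4 between the silylated nitrogen and the carbon bearing the methoxymethyl group. C4-C5 is drawn as a triple bond in the alkyne, N9-N8 and N8-N2 as double bonds in the azide, and all three are ring bonds in the product. The structures are the gas-phase ones throughout, and a solvent model is laid on them in single-point calculations; each barrier stands above the separated molecules; the barriers told here are electronic energies, all at B3LYP-D3(BJ)/def2-SVP. This step's barrier is 15.0 kcal/mol in the gas phase and 16.8 kcal/mol in a conductor-like polarizable continuum model of acetonitrile, a shift of +1.8 kcal/mol with the change of medium. Looking at all 486 counted steps of this class, the barrier shifts by a median of +2.0 kcal/mol, in eight of ten steps by +1.0 kcal/mol to +3.1 kcal/mol; this step belongs to those counted and lies within that span. For a further step that belongs to this class, the class's rule gives that step's barrier in the conductor-like model of acetonitrile as the one in the gas phase plus 2.0 kcal/mol; the margin that goes with the estimate is 1.1 kcal/mol, the farthest that the span runs from its median; the margin speaks of the shift alone and leaves open whether the continuum model is right; more than half of the median shift is margin here (1.1 kcal/mol of 2.0 kcal/mol): the direction carries to a further step, the size much less so. For the step at hand, 15.0 kcal/mol plus 2.0 kcal/mol gives 17.0 kcal/mol; computed in the conductor-like model of acetonitrile, the barrier is 16.8 kcal/mol, so that 0.2 kcal/mol lies between the two, inside the margin; had nothing been added, 1.8 kcal/mol would lie between the two.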